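A: Start with the drawn reactant, `FC(F)(F)O/[CH:3]=[CH:9]\[CH2:4][O:1][CH:7]=[CH2:5]`. A trifluoromethoxy group sits on C3, which is doubly bonded to C9. C9 is joined to the methylene C4, and C4 hangs on the ether oxygen O1. On the other side of O1 stands an unsubstituted vinyl group, C7 and its terminal methylene C5.

B: And the product?

A: `FC(F)(F)O[C@H:3]([CH2:5][CH:7]=[O:1])[CH:9]=[CH2:4]`. C5-C3 forms and O1-C4 breaks. C7-O1 rises to a double bond, so C7 ends as an aldehyde carbon. C4-C9 rises to a double bond, while C5-C7 drops to a single bond and C9-C3 drops to a single bond. The reacting atoms close a ring of six at the transition state, and its shape is a boat.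

B: What would one expect for the height, from the structures alone?

A: The forecaster reasoned that a boat should lie above the chair alternative because of eclipsing across the two changing bonds. It thought the oxygen substituent on C3 should ease the shift by supporting positive character at the allylic end. The forecaster argued that the trifluoromethyl group would weaken that help, so the acceleration should be moderate. It expected the cis alkene to cost next to nothing extra in the boat.

B: And the energy of reaction?

A: The forecaster reasoned that trading a carbon-oxygen single bond and a carbon-carbon double bond for a carbon-carbon single bond and a carbonyl group should release energy. It thought the lost conjugation of the trifluoromethoxy group and the new branching at C3 would leave that roughly unchanged.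

B: Fix the convention before any number.

A: Here it is: barriers are counted from the reactant at its lowest located minimum; unless something else is named they are given in electronic energy, in the gas phase, at ωB97M-V/def2-TZVP//B3LYP-D3(BJ)/def2-SVP. For this saddle point the calculation finds a barrier of 39.9 kcal/mol in electronic energy above the reactant at its lowest located minimum at ωB97M-V/def2-TZVP//B3LYP-D3(BJ)/def2-SVP in the gas phase.

B: Against the prior estimate?

A: The blind forecast of 31.0 kcal/mol for the barrier in electronic energy above the reactant at its lowest located minimum at ωB97M-V/def2-TZVP//B3LYP-D3(BJ)/def2-SVP in the gas phase was 8.9 kcal/mol too low.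

B: Now the two sides of the equation.

A: The blind forecast of -17.0 kcal/mol for the reaction energy in electronic energy between the separate, relaxed molecules of the two sides at ωB97M-V/def2-TZVP//B3LYP-D3(BJ)/def2-SVP in the gas phase was 0.1 kcal/mol too high, which counts as a hit.

B: From where else can the climb be counted?

A: From the end of the path, which yields a barrier of 39.9 kcal/mol in electronic energy above the minimum at the reactant end of the path at ωB97M-V/def2-TZVP//B3LYP-D3(BJ)/def2-SVP in the gas phase.

B: Same geometries, other levels?

A: Side by side: with the saddle point and the minima on both sides kept as optimised at B3LYP-D3(BJ)/def2-SVP, the barrier in electronic energy above the reactant at its lowest located minimum in the gas phase comes to 34.0 kcal/mol at B3LYP-D3(BJ)/def2-SVP, 34.9 kcal/mol at B3LYP/6-31G(d), 41.7 kcal/mol at ωB97X-D/def2-SVP, 40.1 kcal/mol at ωB97X-D/def2-TZVP and 39.9 kcal/mol at ωB97M-V/def2-TZVP.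

B: As shifts against the geometry's own level?

A: Set against B3LYP-D3(BJ)/def2-SVP, B3LYP/6-31G(d)//B3LYP-D3(BJ)/def2-SVP moves the barrier, counted from the reactant at its lowest located minimum, by 0.9 kcal/mol, which counts as about the same, both in electronic energy in the gas phase. Next, set against B3LYP-D3(BJ)/def2-SVP, ωB97X-D/def2-SVP//B3LYP-D3(BJ)/def2-SVP raises the barrier, counted from the reactant at its lowest located minimum, by 7.7 kcal/mol, both in electronic energy in the gas phase. With the other basis, set against B3LYP-D3(BJ)/def2-SVP, ωB97X-D/def2-TZVP//B3LYP-D3(BJ)/def2-SVP raises the barrier, counted from the reactant at its lowest located minimum, by 6.1 kcal/mol, both in electronic energy in the gas phase.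

B: And a surrounding medium?

A: For toluene, going from the gas phase to the SMD (solvation model based on density) continuum model of toluene at B3LYP-D3(BJ)/def2-SVP, in electronic energy, moves the barrier, counted from the reactant at its lowest located minimum, by 1.0 kcal/mol, which counts as about the same. For acetonitrile, going from the gas phase to the SMD (solvation model based on density) continuum model of acetonitrile at B3LYP-D3(BJ)/def2-SVP, in electronic energy, lowers the barrier, counted from the reactant at its lowest located minimum, by 1.5 kcal/mol.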